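The reactant `C=[C:7]1[C:2](=O)C[CH:4]=[C:8]1O` is a five-membered carbon ring. C7 bears an exocyclic methylene group and stands between the carbonyl carbon C2 and the hydroxyl-bearing carbon C8. C8 is drawn with a double bond to C4, and a ring methylene group links C4 back to C2. In the product `C=[C:7]=[C:8](O)[CH:4]1C[C:2]1=O` the carbonyl carbon sits in a three-membered ring with C4 and that same methylene group, while C7 has become the middle carbon of an allene whose inner end, C8, still carries the hydroxyl group. Reading one drawing against the other, C2-C7 breaks and C2-C4 forms. C8-C7 rises to a double bond, and C8-C4 drops to a single bond. The carbonyl carbon thus migrates from one end of the unit C7, C8, C4 to the other, and the reacting atoms C2, C7, C8 and C4 make up a ring of four atoms at the transition state.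

From the structures alone, the forecaster reasoned that a thermal shift of this kind would lack an orbital-allowed route and should take on radical character. It pictured C2-C7 stretching and giving way first, and it expected an acyl radical centre at C2 and an allylic radical spread over C7, C8 and C4. The closure of C2 onto C4 was expected to come only afterwards, so that the path would fall into a stage of rupture and a stage of ring closure. The forecaster judged the product to be much less stable than the reactant, and it inferred that the transition state would lie toward the product side. The forecaster argued that cutting a ring bond with only allylic and acyl support should cost a great deal of energy.

Two conventions are needed to follow the computed path: the level is B3LYP-D3(BJ)/def2-SVP in the gas phase and the energies are given in electronic energy, unless something else is named; a barrier is counted from the minimum at the reactant end of the path, and by bond order is meant the Wiberg bond order in the IAO basis. What there is to look at in the middle of the bond-changing stretch is the position of C2 between its old partner and its new one: 50% into the stretch of the path in which the bonds change, the electronic energy at B3LYP-D3(BJ)/def2-SVP in the gas phase stands at 77.6 kcal/mol above the minimum at the reactant end of the path; C2-C4 is 1.83 Å long (bond order 0.38), C2-C7 is 1.90 Å long (0.64). The location of the saddle point is then the next question, and in the calculation the transition state lies at 68% of the stretch of the path in which the bonds change. On that location, the blind forecast that the transition state would be late holds: judged by how far the bond changes have come, the transition state is late.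

Each of the two bonds to C2 can be asked where it passes the midpoint of its own change. C2-C4 reaches half of its change at 56% of the stretch of the path in which the bonds change, and C2-C7 reaches half of its change at 60% of that stretch. As to the sequence, the blind forecast that C2-C7 would change before C2-C4 along the path stays open: the calculation does not settle it. The forecast that the path would run in two stages does not hold: the path runs in one stage.

At the product end of the stretch, the three-membered ring and the separation of C2 from C7 are the things to inspect: 99% into the stretch of the path in which the bonds change, the electronic energy at B3LYP-D3(BJ)/def2-SVP in the gas phase stands at 73.2 kcal/mol above the minimum at the reactant end of the path; C2-C4 is 1.52 Å long (bond order 0.89), C2-C7 is 2.42 Å long (0.05).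

There remains the height of the path. The optimised saddle point corresponds to a barrier in electronic energy above the minimum at the reactant end of the path at B3LYP-D3(BJ)/def2-SVP in the gas phase that comes to 87.2 kcal/mol. A single-point evaluation on the same geometries yields a barrier in electronic energy above the minimum at the reactant end of the path at ωB97M-V/def2-TZVP//B3LYP-D3(BJ)/def2-SVP in the gas phase that comes to 88.5 kcal/mol. Regarding the height, the blind forecast of 50.0 kcal/mol for the barrier in electronic energy above the minimum at the reactant end of the path at B3LYP-D3(BJ)/def2-SVP in the gas phase was 37.2 kcal/mol too low.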